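`c1c(cccc1C(=O)N1CCOCC1)-c1ccc(S(=O)(=O)[CH2:7])cc1.[CH:2](S(=O)(=O)c1ccccc1)=[CH2:9]`

C7-C9 is the one bond that has to form in `c1c(cccc1C(=O)N1CCOCC1)-c1ccc(S(=O)(=O)[CH2:7])cc1.[CH:2](S(=O)(=O)c1ccccc1)=[CH2:9]>>c1(-c2cccc(c2)C(=O)N2CCOCC2)ccc(cc1)S(=O)([CH2:7][CH2:9][CH:2]S(=O)(c1ccccc1)=O)=O`, and no bond has to break. C9-C2, drawn double in the phenyl vinyl sulfone, becomes single in the product. The step is an attack of a carbon radical on an alkene bearing an acceptor group. What do the drawn structures say about the atoms involved? C7 is a methylene radical centre, joined to a sulfonyl group whose sulfur sits on an aryl ring; the amide group with its morpholine ring stands on the other aryl ring of the substrate. C9 carries only hydrogens, and C2 carries the phenylsulfonyl group. C7 bonds to the alkene carbon with no sulfonyl group, so the radical centre of the product appears on C2, beside that group.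

Two things cannot be read from these drawings. How close do C7 and C9 stand at the saddle point, and how long is C9-C2 there? The transition state has C7-C9 at 2.28 Å at the transition state, beside a C9-C2 distance of 1.35 Å in the transition state. To judge that alkene bond, one needs its length on either side, and the calculation yields C9-C2 of length 1.32 Å at the reactant end and C9-C2 measuring 1.48 Å in the path's last minimum. And the new bond once made? It comes to C7-C9 measuring 1.54 Å at the product end.

Lengths alone leave the energy open. For the energies, barriers count from the partners' complex, as gas-phase free energy (low modes after Grimme, at 298 K and 1 atm). Both energies and geometries were produced by a neural network potential, OrbMol v2. How high is the climb, then? The calculation yields a barrier of 8.5 kcal/mol. And where does the step finish? It comes out with a -22.4 kcal/mol reaction energy between the minima at either end. The start is one located arrangement of the partners, in one conformer, which need not be the lowest. The potential was built to copy ωB97M-V in def2-TZVPD.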